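`O=[S@:1]1[CH2:9][CH:2]=[CH:3][C@H:4](c2ncco2)[O:8]1>>O=[S:1]=[O:8].c1coc(/[CH:4]=[CH:3]/[CH:2]=[CH2:9])n1`

`O=[N+]([O-])c1cccc([C@H:4]2[CH:3]=[CH:2][CH2:9][S@:1](=O)[O:8]2)c1>>O=[N+]([O-])c1cccc(/[CH:4]=[CH:3]/[CH:2]=[CH2:9])c1.O=[S:1]=[O:8]`

Each of the two reactions drawn here, read from left to right, is a retro-hetero-Diels-Alder loss of sulfur dioxide from a sultine to a diene.

What stays the same in both reactions is the sultine ring and the set of bonds that change in it. In the oxazol-2-yl member and the 3-nitrophenyl member alike, the six-membered ring runs from S1 through C9, C2, C3, C4 and O8 back to S1. It holds one carbon-carbon double bond, C2-C3. S1 also carries an oxygen outside the ring, and C9 is a methylene carbon between S1 and C2.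

Two bonds break, C9-S1 and C4-O8, and no bond is drawn as forming between atoms that are unbonded in the reactant. The ring thus comes apart into two molecules. C9-C2 rises to a double bond, as do C3-C4 and O8-S1, while C2-C3 drops to a single bond.

The one group that is changed sits directly on C4, an atom at which a bond breaks. In the oxazol-2-yl member it is a five-membered ring holding one oxygen and one nitrogen, joined to C4 through the carbon between those two heteroatoms. In the 3-nitrophenyl member it is a benzene ring joined to C4, with a nitro group meta to that link.

Each reaction gives two products. One is sulfur dioxide, made up of S1, O8 and the oxygen from outside the ring. The other is a diene with C9 as its methylene end, C2 and C3 as its inner carbons, and the changed group on C4, at a trans double bond.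

The barriers are given in electronic energy, in the gas phase; the zero of both barriers is the reactant at its lowest located minimum; one set of geometries, from B3LYP-D3(BJ)/def2-SVP, serves both levels; gaps of 1.0 kcal/mol or less are left uncalled.

The oxazol-2-yl member comes to a barrier of 14.0 kcal/mol at B3LYP-D3(BJ)/def2-SVP, the 3-nitrophenyl member to one of 15.9 kcal/mol: the oxazol-2-yl member has the lower barrier, by 1.9 kcal/mol.

At B3LYP-D3(BJ)/def2-TZVP one finds a barrier of 9.7 kcal/mol for the oxazol-2-yl member and of 11.6 kcal/mol for the 3-nitrophenyl member; the oxazol-2-yl member's is the lower by 1.9 kcal/mol.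

The change from B3LYP-D3(BJ)/def2-SVP to B3LYP-D3(BJ)/def2-TZVP moves the oxazol-2-yl member's barrier by -4.3 kcal/mol and the 3-nitrophenyl member's by -4.3 kcal/mol; the gap, the 3-nitrophenyl member's barrier less the oxazol-2-yl member's, stays at +1.9 kcal/mol: unchanged to the tenth.

Taking the counted pairs of the class together, 240 pairs of 221 reactions, barriers move by 4.4 kcal/mol in the median, gaps by 0.3 kcal/mol, each taken without its sign; in eight of ten pairs the gap moves by 1.0 kcal/mol at most; the order that is called at B3LYP-D3(BJ)/def2-SVP, in 117 pairs, stands at B3LYP-D3(BJ)/def2-TZVP in 105, is turned round in none and is too close to call in 12; the count takes in this pair too.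

As for a further pair of this class, take the gap at B3LYP-D3(BJ)/def2-SVP as the estimate of the gap at B3LYP-D3(BJ)/def2-TZVP, usually to within 1.0 kcal/mol; a single barrier is another matter: its median move, 4.4 kcal/mol, is at least twice the gap's, 0.3 kcal/mol; what is counted is what the change of level does to a pair's gap, not the error of either level.

The gap of this pair moves by 0.0 kcal/mol, which lies within the 1.0 kcal/mol that covers eight cases of ten; and the order stands: the lower barrier is the oxazol-2-yl member's at B3LYP-D3(BJ)/def2-SVP and at B3LYP-D3(BJ)/def2-TZVP.

How often such an estimate holds was counted on some computed cases of the class; for further cases it may hold less often.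

B3LYP-D3(BJ)/def2-TZVP puts the barriers too low: on the same geometries ωB97M-V/def2-TZVP gives 21.0 kcal/mol for the oxazol-2-yl member and 21.7 kcal/mol for the 3-nitrophenyl member. By those values the two barriers are too close to rank.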